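Two molecules stand on the left of `C=C[N:3]=[N+:7]=[N-:5].COC(=O)CC[C:9]#[CH:1]>>C=C[n:3]1[n:7][n:5][cH:1][c:9]1CCC(=O)OC`. In the azide, N3 carries a vinyl group, and N7 stands between N3 and the terminal N5. In the alkyne, C1 carries a hydrogen atom, and C9 carries a chain of two methylene groups that ends in a methyl ester.

The step drawn here, read from left to right, is a 1,3-dipolar cycloaddition of an azide to an alkyne.

Which atoms join? N3-C9 forms and N5-C1 forms. N3 and C9 are the two atoms that bear the groups, so the vinyl group and the ester chain end up on neighbouring atoms of the product. That product has a five-membered ring, with three nitrogen atoms in a row and two carbon atoms.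

Where does the geometry come from? The saddle point and the minima on both sides were optimised at B3LYP-D3(BJ)/def2-SVP, and every other level named below is a single point on those geometries. What follows is electronic energy at B3LYP-D3(BJ)/def2-SVP in the gas phase wherever nothing else is named, with each barrier counted from the separated molecules.

Two questions stay open for this one saddle point. What does each step away from the geometry's own level do to the barrier? And how high is the barrier at each level?

Take the shifts, beginning with the level that changes the basis set alone. There, in electronic energy in the gas phase, the change from B3LYP-D3(BJ)/def2-SVP to B3LYP-D3(BJ)/6-31G(d)//B3LYP-D3(BJ)/def2-SVP lowers the barrier, counted from the separated molecules, by 1.4 kcal/mol. The next level keeps the basis set and changes the functional: in electronic energy in the gas phase, the change from B3LYP-D3(BJ)/def2-SVP to PBE0-D3(BJ)/def2-SVP//B3LYP-D3(BJ)/def2-SVP moves the barrier, counted from the separated molecules, by 0.1 kcal/mol, which counts as about the same. Three levels remain, and each of them changes functional and basis set at once. For the first of these, in electronic energy in the gas phase, the change from B3LYP-D3(BJ)/def2-SVP to M06-2X/6-311+G(d,p)//B3LYP-D3(BJ)/def2-SVP raises the barrier, counted from the separated molecules, by 7.1 kcal/mol. For the second, in electronic energy in the gas phase, the change from B3LYP-D3(BJ)/def2-SVP to ωB97M-V/def2-TZVP//B3LYP-D3(BJ)/def2-SVP raises the barrier, counted from the separated molecules, by 7.1 kcal/mol. For the third, in electronic energy in the gas phase, the change from B3LYP-D3(BJ)/def2-SVP to ωB97X-D/def2-TZVP//B3LYP-D3(BJ)/def2-SVP raises the barrier, counted from the separated molecules, by 9.0 kcal/mol.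

Now the barriers, in the same sequence of levels. The starting value is a 12.6 kcal/mol barrier at B3LYP-D3(BJ)/def2-SVP in the gas phase, in electronic energy, above the separated molecules. With the basis set changed, the step has an 11.2 kcal/mol barrier at B3LYP-D3(BJ)/6-31G(d)//B3LYP-D3(BJ)/def2-SVP in the gas phase, in electronic energy, above the separated molecules. With the functional changed, it has a 12.7 kcal/mol barrier at PBE0-D3(BJ)/def2-SVP//B3LYP-D3(BJ)/def2-SVP in the gas phase, in electronic energy, above the separated molecules. The three remaining single points begin with a 19.7 kcal/mol barrier at M06-2X/6-311+G(d,p)//B3LYP-D3(BJ)/def2-SVP in the gas phase, in electronic energy, above the separated molecules. Next comes a 19.7 kcal/mol barrier at ωB97M-V/def2-TZVP//B3LYP-D3(BJ)/def2-SVP in the gas phase, in electronic energy, above the separated molecules. The sequence closes with a 21.6 kcal/mol barrier at ωB97X-D/def2-TZVP//B3LYP-D3(BJ)/def2-SVP in the gas phase, in electronic energy, above the separated molecules.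

What separates the two ends of the step, the product and the two starting molecules? The geometry's own level gives a reaction energy of -72.8 kcal/mol at B3LYP-D3(BJ)/def2-SVP in the gas phase, in electronic energy, between the separate, relaxed molecules of the two sides. The changed basis set gives a reaction energy of -74.7 kcal/mol at B3LYP-D3(BJ)/6-31G(d)//B3LYP-D3(BJ)/def2-SVP in the gas phase, in electronic energy, between the separate, relaxed molecules of the two sides. The changed functional gives a reaction energy of -81.6 kcal/mol at PBE0-D3(BJ)/def2-SVP//B3LYP-D3(BJ)/def2-SVP in the gas phase, in electronic energy, between the separate, relaxed molecules of the two sides. The remaining single points open with a reaction energy of -71.2 kcal/mol at M06-2X/6-311+G(d,p)//B3LYP-D3(BJ)/def2-SVP in the gas phase, in electronic energy, between the separate, relaxed molecules of the two sides. After it stands a reaction energy of -72.0 kcal/mol at ωB97M-V/def2-TZVP//B3LYP-D3(BJ)/def2-SVP in the gas phase, in electronic energy, between the separate, relaxed molecules of the two sides. The sequence ends with a reaction energy of -70.9 kcal/mol at ωB97X-D/def2-TZVP//B3LYP-D3(BJ)/def2-SVP in the gas phase, in electronic energy, between the separate, relaxed molecules of the two sides.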